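`CC(=O)N1[CH2:6][CH:8]=[C:2]([Si](C)(C)C)[CH2:9]1>>CC(=O)n1[cH:6][cH:8][c:2]([Si](C)(C)C)[cH:9]1.[H][H]`

`CC(=O)N1[CH2:6][CH:8]=[C:2](C)[CH2:9]1>>CC(=O)n1[cH:6][cH:8][c:2](C)[cH:9]1.[H][H]`

The two reactions drawn here belong to one class: read from left to right, each is a loss of dihydrogen from a five-membered ring (a 1,4-elimination across the ring).

The trimethylsilyl member and the methyl member share one core: a five-membered ring of one nitrogen and four carbons, with an acetyl group on the nitrogen. Going round the ring from the nitrogen, the carbons run C6, C8, C2, C9, and C9 is bonded back to the nitrogen. C6 and C9 are the two ring methylene carbons, one on each side of the nitrogen, and C8 and C2 carry the ring's one double bond. H6 sits on C6 and H9 sits on C9. In both reactions the H6-C6 bond and the C9-H9 bond break, and H6-H9 forms. The double bonds shift as well: C8-C2 drops to a single bond, C6-C8 rises to a double bond, and C2-C9 rises to a double bond. The one change from member to member is the group on C2, a trimethylsilyl group in the trimethylsilyl member and a methyl group in the methyl member. C2 keeps all its neighbours. It stands next to C9, which gives up H9, and two bonds away from C6, which gives up H6. The products are dihydrogen and a pyrrole with the acetyl group on its nitrogen and the varied group still on C2.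

Each structure is optimised at B3LYP-D3(BJ)/def2-SVP, and the harmonic frequencies are computed on it at the same level; two barriers that lie 1.0 kcal/mol or less apart count as too close to call; the zero of both barriers is the reactant at its lowest located minimum; the level B3LYP-D3(BJ)/def2-SVP and the gas phase apply to every barrier here; for the free energies every molecule counts as an ideal gas at 1 atm and 298.15 K.

In electronic energy the barrier is 57.1 kcal/mol for the trimethylsilyl member and 58.6 kcal/mol for the methyl member: the two lie 1.5 kcal/mol apart, and the trimethylsilyl member has the lower barrier.

For the trimethylsilyl member the barrier in free energy is 52.6 kcal/mol, for the methyl member it is 54.0 kcal/mol, a gap of 1.4 kcal/mol with the trimethylsilyl member as the lower.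

With the change of the kind of energy the trimethylsilyl member's barrier moves by -4.5 kcal/mol and the methyl member's by -4.6 kcal/mol; the gap between the two, counted as the methyl member's barrier less the trimethylsilyl member's, changes from +1.5 kcal/mol to +1.4 kcal/mol, by 0.1 kcal/mol.

Among 245 counted pairs that 213 reactions of the class form, a gap moves by 0.3 kcal/mol in the median where a barrier moves by 4.0 kcal/mol (sizes alone), and by 0.6 kcal/mol or less in eight pairs of ten; counted over the 72 pairs whose gap is called in electronic energy: the same order in free energy in 52, the other order in none, too close to call in 20; the count takes in this pair too.

With a further pair of the class in view, take the gap in electronic energy as the estimate of the gap in free energy, usually to within 0.6 kcal/mol; against a gap's 0.3 kcal/mol, a barrier's own median move is 4.0 kcal/mol: twice as much or more; the 0.6 kcal/mol comes from the spread of the gaps' moves and says nothing of the error of the harmonic treatment.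

With 0.1 kcal/mol, the move of this pair's gap lies within the allowance of 0.6 kcal/mol; the order of the two holds, with the trimethylsilyl member the lower in electronic energy as in free energy.

How often such an estimate holds was counted on some computed cases of the class; for further cases it may hold less often.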